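The forecaster had before it the two drawn molecules, the list of bonds that change, and the method to be used. It had no geometry, no energy and no charge from any calculation.

What do the structures say? The reaction is `[C-:3]#[O+:6].C[C:7](=O)[N:9]=C=O>>C[C:7](=O)[C:3](=[O:6])[N:9]=C=O`, and partner A is `[C-:3]#[O+:6]`, which bears C3 and O6, and partner B is `C[C:7](=O)[N:9]=C=O`, which bears C7 and N9. C3 ends up between C7 and N9. C3-C7 forms, C3-N9 forms, and C7-N9 breaks. The acetyl group stays on C7 and the isocyanate group stays on N9.

How would such a step run? The forecaster pictured a single three-centred event in which C3 would reach for C7 and N9 while the link between those two gave way. It reasoned that the lone pair on C3 would push into the breaking bond, and that the lone pair on nitrogen would push back toward C3.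

How high should the climb be? The forecaster thought that the acetyl carbon would invite attack and that the isocyanate group would weaken the breaking bond. It judged that the reluctance of partner A to enter a single bond unaided by a metal would outweigh both helps. A very demanding barrier was therefore expected.

Where should the saddle point lie? The forecaster assumed that the product would bring scant driving force, so that nothing would pull the transition state toward the reactant side. It expected a midway saddle point, with the breaking bond stretched but not severed, and it expected the new carbon-carbon bond to be only partly made.

What does the optimised saddle point look like? It is a ring of C3, C7 and N9, with O6 outside it, and it carries a single imaginary frequency of 485i cm-1. The new carbon-carbon contact comes out as C3-C7 at 1.66 Å at the transition state, against C3-C7 at 1.56 Å at the product end of the path. The blind forecast of 1.90 Å for C3-C7 at the transition state was 0.24 Å too long.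

How far has the old bond opened? The calculation starts from C7-N9 at 1.42 Å at the reactant end of the path and arrives at C7-N9 at 1.86 Å at the transition state. On this distance, the forecast of 1.75 Å for C7-N9 was 0.11 Å too short, which counts as a hit. The third edge of the ring appears as C3-N9 at 2.04 Å.

What does the passage cost? Here an energy is needed, and energies are given in electronic energy at M06-2X/def2-TZVP//B3LYP-D3(BJ)/def2-SVP in the gas phase, unless something else is named, and a barrier is counted from the separated molecules. Splitting the climb into its parts, the 0.1 kcal/mol of electronic energy to distort partner A, the 38.1 kcal/mol of electronic energy to distort partner B and the electronic interaction energy of 7.4 kcal/mol between them add up to the barrier of 45.6 kcal/mol in electronic energy above the separated molecules at B3LYP-D3(BJ)/def2-SVP in the gas phase. The reference value is a barrier of 50.9 kcal/mol in electronic energy above the separated molecules at M06-2X/def2-TZVP//B3LYP-D3(BJ)/def2-SVP in the gas phase. Concerning this height, the blind forecast of 55.0 kcal/mol for the barrier in electronic energy above the separated molecules at M06-2X/def2-TZVP//B3LYP-D3(BJ)/def2-SVP in the gas phase was 4.1 kcal/mol too high.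

How far have the bonds come at the top? For the following, the charges are IAO charges and the bond orders are of Wiberg's kind, in the IAO basis, at B3LYP-D3(BJ)/def2-SVP. By that count C3-C7 has made 79% of its change in bond order at the transition state, and C7-N9 has made 61% of its change in bond order. For the bond to nitrogen, C3-N9 has made 26% of its change in bond order. In the calculation, on average the three forming and breaking bonds stand at 56% of their change in bond order. As to the place of the saddle point along the path, the blind forecast that the transition state would be central holds: the saddle point is central.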